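`O=[C:8]=[CH2:6].CS[CH:5]=[C:4]=O`

Four bonds change here: C6-C4 forms, C8-C5 forms, C6-C8 drops to a single bond and C5-C4 drops to a single bond. The whole reaction, with labels on the reacting atoms, is `O=[C:8]=[CH2:6].CS[CH:5]=[C:4]=O>>CS[C@H:5]1[C:8](=O)[CH2:6][C:4]1=O`. One partner is the parent ketene, `O=[C:8]=[CH2:6]`: its methylene end, C6, carries two hydrogens and is doubly bonded to C8, and C8 is doubly bonded to an oxygen atom. The other partner, `CS[CH:5]=[C:4]=O`, is a ketene with one substituent. Its C5 bears a hydrogen and a methylthio group, attached through sulfur, and is doubly bonded to C4, which holds its own oxygen atom by a double bond. Each molecule therefore brings a central carbon joined to oxygen, C8 or C4, and a terminal carbon, C6 or C5.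

The product, `CS[CH:5]1[C:8](=O)[CH2:6][C:4]1=O`, has a ring of four carbon atoms. Going round this ring from the sulfur-bearing carbon, the atoms run C5, C8, C6, C4 and back to C5. C8 and C4 stand opposite each other across the ring, and each is a ketone carbon with a double bond to its oxygen atom. C6 lies between these two carbonyl carbons as a ring methylene group with its two hydrogens. C5 is the other position between them: it keeps its hydrogen and its methylthio group, with the sulfur still bonded to C5 and the methyl group still on sulfur. The methylthio group is the one substituent on the ring apart from the two ketone oxygens, and it stands next to both carbonyl carbons. The product holds every atom of the two partners, and no by-product is drawn.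

40 reactions that we have computed ourselves make up a card of this reaction's class: each, as drawn, a [2+2] cycloaddition of two ketenes to a cyclobutane-1,3-dione, each with a path that joins its two ends; all of them pair two ketenes with at most one group each. The level is ωB97M-V/def2-TZVP//B3LYP-D3(BJ)/def2-SVP in the gas phase, the energies are electronic, and a barrier counts from the separated molecules. The card's median barrier is 16.1 kcal/mol, and eight of ten of its barriers lie between 8.6 kcal/mol and 20.6 kcal/mol. Tried on its own members, each left out in turn, the median of the others misses the calculated barrier by 4.3 kcal/mol on the mean; 25% of these estimates lie within two kcal/mol. Left out in its turn, this reaction is given 15.8 kcal/mol. The calculation gives a barrier of 18.9 kcal/mol. This barrier lies inside the span in which eight of ten of the card's barriers lie. The estimate is 3.1 kcal/mol too low; this miss is smaller than the card's mean error, 4.3 kcal/mol. At the saddle point, for C6-C4 the card's middle eight tenths run from 1.70 Å to 1.91 Å, the card's estimate is 1.76 Å, the calculated length 1.73 Å; for C8-C5 the card's middle eight tenths run from 2.57 Å to 2.84 Å, the card's estimate is 2.70 Å, the calculated length 2.78 Å. As judged by how far its bonds have changed, the saddle point is early.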